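The ring of `C[C:3]1=[C:5](c2ncco2)[CH2:1][S:4](=O)(=O)[CH2:8]1` has five members: S4, which carries two oxo groups, then C1, C5, C3 and C8. C1 and C8 are methylene carbons bonded directly to S4, and neither bears a substituent. The ring double bond joins C3 and C5. C3 carries a methyl group, and C5 carries an oxazole ring attached through its carbon between nitrogen and oxygen. In the step, C1-S4 breaks and C8-S4 breaks, and sulfur dioxide leaves. C1-C5 rises to a double bond, C3-C8 rises to a double bond, and C5-C3 drops to a single bond, giving the diene `C=C(C)C(=C)c1ncco1` beside `O=S=O`.

The forecaster reasoned that both bonds to sulfur would have to stretch before the conjugation of the diene could repay anything. It thought the methyl and oxazole groups would give the breaking bonds no direct support. It expected a small easing from the flattening ring and from extension of the new diene into the oxazole ring. The barrier should then lie a little under that of the unsubstituted parent. The forecaster argued that exchanging two carbon-sulfur bonds for the extra diene bond and free sulfur dioxide would cost electronic energy. It expected conjugation with the oxazole ring to recover part of that cost, and it judged that the products would stay above the reactant.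

As a common footing for what comes next, energies are given in electronic energy at ωB97M-V/def2-TZVP//B3LYP-D3(BJ)/def2-SVP in the gas phase, unless something else is named, and a barrier is counted from the reactant at its lowest located minimum. For the loss of sulfur dioxide, the calculation finds a barrier of 36.9 kcal/mol in electronic energy above the reactant at its lowest located minimum at ωB97M-V/def2-TZVP//B3LYP-D3(BJ)/def2-SVP in the gas phase. As for the climb to the saddle point, the blind forecast of 33.0 kcal/mol for the barrier in electronic energy above the reactant at its lowest located minimum at ωB97M-V/def2-TZVP//B3LYP-D3(BJ)/def2-SVP in the gas phase lies 3.9 kcal/mol under the calculated value. The products of the step come out with a reaction energy of 20.8 kcal/mol in electronic energy between the separate, relaxed molecules of the two sides at ωB97M-V/def2-TZVP//B3LYP-D3(BJ)/def2-SVP in the gas phase. The blind forecast of 11.0 kcal/mol for the reaction energy in electronic energy between the separate, relaxed molecules of the two sides at ωB97M-V/def2-TZVP//B3LYP-D3(BJ)/def2-SVP in the gas phase lies 9.8 kcal/mol under the calculated value.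

The same saddle point can be quoted in several kinds of energy. Zero-point energy is the first correction, and the computed value is a barrier of 35.1 kcal/mol in electronic energy with zero-point energy above the reactant at its lowest located minimum at ωB97M-V/def2-TZVP//B3LYP-D3(BJ)/def2-SVP in the gas phase. The next correction leads to a barrier of 35.3 kcal/mol in enthalpy above the reactant at its lowest located minimum at ωB97M-V/def2-TZVP//B3LYP-D3(BJ)/def2-SVP in the gas phase. Then comes a barrier of 34.6 kcal/mol in free energy (harmonic, 1 atm) above the reactant at its lowest located minimum at ωB97M-V/def2-TZVP//B3LYP-D3(BJ)/def2-SVP in the gas phase. Treating the low modes after Grimme yields a barrier of 34.8 kcal/mol in free energy (low modes after Grimme, 1 atm) above the reactant at its lowest located minimum at ωB97M-V/def2-TZVP//B3LYP-D3(BJ)/def2-SVP in the gas phase. The standard state of a free energy for dissolved species is the reference concentration at which each species is counted. On that reference the harmonic treatment stands at a barrier of 34.6 kcal/mol in free energy (harmonic, 1 M) above the reactant at its lowest located minimum at ωB97M-V/def2-TZVP//B3LYP-D3(BJ)/def2-SVP in the gas phase, and the Grimme treatment stands at a barrier of 34.8 kcal/mol in free energy (low modes after Grimme, 1 M) above the reactant at its lowest located minimum at ωB97M-V/def2-TZVP//B3LYP-D3(BJ)/def2-SVP in the gas phase.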